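Notes on one dipole, one chloroalkyne and two ways of joining them. Start with what is drawn. `C/[N+:8]([CH2-:4])=[CH:5]\c1ccc(F)cc1` has N8 in the middle with a methyl group on it, and its two carbon ends look nothing alike: C4 is a bare methylene end, and C5 has one hydrogen and the fluorophenyl ring. As drawn, N8 has the formal plus charge and C4 the formal minus charge. `Cl[C:3]#[CH:6]` is a terminal alkyne with two distinct ends of its own: C3 carries chlorine, C6 carries hydrogen. So each molecule brings one substituted carbon and one unsubstituted carbon, and there are two ways to pair them up.

The pairing called substituted carbon at substituted carbon is drawn as `C/[N+:8]([CH2-:4])=[CH:5]\c1ccc(F)cc1.Cl[C:3]#[CH:6]>>C[N:8]1[CH2:4][CH:6]=[C:3](Cl)[C@H:5]1c1ccc(F)cc1`. There C5-C3 forms and C4-C6 forms, and the chlorine-bearing carbon ends up in the ring right next to the aryl-bearing carbon, as in `CN1CC=C(Cl)[C@H]1c1ccc(F)cc1`. The pairing called substituted carbon at unsubstituted carbon is drawn as `C/[N+:8]([CH2-:4])=[CH:5]\c1ccc(F)cc1.Cl[C:3]#[CH:6]>>C[N:8]1[CH2:4][C:3](Cl)=[CH:6][C@@H:5]1c1ccc(F)cc1`. Here C5-C6 forms and C4-C3 forms, and chlorine ends up on the ring carbon next to the methylene, as in `C[N:8]1[CH2:4][C:3](Cl)=[CH:6][C@@H:5]1c1ccc(F)cc1`. Both products are five-membered rings holding N8, C4, C3, C6 and C5. Two bonds form on each path. On both, C5-N8 drops to a single bond, and C3-C6, drawn triple in the alkyne, is drawn double in the ring. The fork is only about which end finds which end.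

From the structures one would expect C4 to be the nucleophilic end of the dipole, with the charge at C5 spread into the fluorophenyl ring. The forecaster reasoned that the dipole would donate into the alkyne. The forecaster reasoned that chlorine would pull inductively and also feed lone-pair density back into C3, which would leave C6 as the more electron-poor site, but that ranking is probably mistaken, since the pull depletes C3 and the donation enriches C6. The forecaster argued that a bond from C4 to C6 would place the developing negative character on C3, where chlorine should stabilise it. Putting C4 onto C3 instead would run against the polarisation that the forecaster assumed for the alkyne. The forecaster expected that the substituted carbon at substituted carbon path would have the lower barrier.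

What follows is electronic energy at ωB97M-V/def2-TZVP on geometries from B3LYP-D3(BJ)/def2-SVP in the gas phase, with each barrier counted from the separated molecules, wherever nothing else is named. The blind forecast that the substituted carbon at substituted carbon path would have the lower barrier does not hold: the barrier in electronic energy above the separated molecules at ωB97M-V/def2-TZVP//B3LYP-D3(BJ)/def2-SVP in the gas phase on the substituted carbon at substituted carbon path, -1.7 kcal/mol, and that on the substituted carbon at unsubstituted carbon path, -1.6 kcal/mol, are about the same.

Now the saddle points themselves, one pairing at a time. On each, the reacting atoms form a ring of five atoms. Bond orders are Wiberg bond orders in the IAO basis, at B3LYP-D3(BJ)/def2-SVP.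

Take the pairing where C5 meets C3. C5-C3 at the transition state of the substituted carbon at substituted carbon path, 2.58 Å, and C4-C6, 2.57 Å, are about the same. For bond order, C5-C3 has made 14% of its change in bond order at the transition state of the substituted carbon at substituted carbon path, and C4-C6 has made 15% of its change in bond order. Setting the two new bonds side by side, C4-C6 and C5-C3 are about equally far along at the transition state of the substituted carbon at substituted carbon path.

Now the pairing where C4 meets C3. C5-C6 at the transition state of the substituted carbon at unsubstituted carbon path, 2.62 Å, is longer than C4-C3, 2.51 Å. Turning to bond order again, C5-C6 has made 14% of its change in bond order at the transition state of the substituted carbon at unsubstituted carbon path, and C4-C3 has made 16% of its change in bond order. The two new bonds of this saddle point go side by side as well: at the transition state of the substituted carbon at unsubstituted carbon path, C4-C3 and C5-C6 are about equally far along.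

Placing both saddle points along their paths, the transition state is early in both paths.

Next, the gap between the two barriers: the barrier in electronic energy above the separated molecules at ωB97M-V/def2-TZVP//B3LYP-D3(BJ)/def2-SVP in the gas phase of the substituted carbon at unsubstituted carbon path and that of the substituted carbon at substituted carbon path lie 0.1 kcal/mol apart, which counts as about the same. The verdict on the fork is short: the substituted carbon at substituted carbon path and the substituted carbon at unsubstituted carbon path lie too close to name a winner.

At the product end of the two paths, the reaction energy in electronic energy between the separate, relaxed molecules of the two sides at ωB97M-V/def2-TZVP//B3LYP-D3(BJ)/def2-SVP in the gas phase on the substituted carbon at substituted carbon path, -97.6 kcal/mol, and that on the substituted carbon at unsubstituted carbon path, -97.3 kcal/mol, are about the same.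

One more look at the same two saddle points: the barrier in electronic energy above the separated molecules at B3LYP-D3(BJ)/def2-SVP in the gas phase on the substituted carbon at substituted carbon path, -3.4 kcal/mol, and that on the substituted carbon at unsubstituted carbon path, -2.9 kcal/mol, are about the same.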